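`C[c:11]1[n:10][n:7][cH:9][n:2][n:6]1.C1CC1[CH:3]=[CH2:4]>>C[C@@:11]12[N:10]=[N:7][C@@H:9]([N:2]=[N:6]1)[CH2:4][C@H:3]2C1CC1`

`C[c:11]1[n:10][n:7][cH:9][n:2][n:6]1.CCC[CH:3]=[CH2:4]>>CCC[C@@H:3]1[C@:11]2(C)[N:10]=[N:7][C@@H:9]([N:2]=[N:6]2)[CH2:4]1`

The pair shown is made of two reactions of a single class: each time, from left to right as drawn, a Diels-Alder reaction of an azine with an alkene or allene.

The single change between the two structures is the group on the alkene: a cyclopropyl group in the cyclopropyl member, a propyl group in the propyl member. The left-hand side of each reaction holds two molecules. One is common to both members: a six-membered ring of four nitrogen atoms and two carbon atoms, running C11, N10, N7, C9, N2, N6, with a methyl group on C11 and a hydrogen on C9. The other is the alkene, with a double bond between C3 and the methylene end C4. The right-hand side of each reaction is one bicyclic molecule: C11 and C9 are its bridgeheads, joined by three two-atom bridges, N10 and N7, N6 and N2, C3 and C4. Two bonds stand there that the left-hand side lacks, C11-C3 and C9-C4. C3-C4 drops to a single bond, as do C11-N10, C11-N6, N7-C9 and N2-C9. N10-N7 and N6-N2 each rise to a double bond. No link between two atoms is gone. On the left-hand side the changed group sits on C3, an atom of the alkene double bond; on the right-hand side it sits on that same atom, now bonded to C11, which bears the methyl group.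

The reaction energies compared are electronic ones, for the gas phase; right-hand side less left-hand side, taken between the separate, relaxed molecules of the two sides: that is either member's reaction energy; reactants and products keep the structures optimised at B3LYP-D3(BJ)/def2-SVP, at whichever level their energy is computed; two reaction energies within 1.0 kcal/mol of each other are too close to call; otherwise the more negative one is named as the lower.

At B3LYP/def2-SVP the cyclopropyl member shows a reaction energy of -12.4 kcal/mol, the propyl member one of -13.8 kcal/mol: a difference of 1.4 kcal/mol, and the propyl member lies lower.

The reaction energies at B3LYP-D3(BJ)/def2-SVP are -22.2 kcal/mol (the cyclopropyl member) and -22.9 kcal/mol (the propyl member): a difference of 0.7 kcal/mol, too close to call.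

The difference, the propyl member's reaction energy less the cyclopropyl member's, is itself a reaction energy: that of a formal exchange, the propyl member's reaction run forwards and the cyclopropyl member's run backwards.

The step from B3LYP/def2-SVP to B3LYP-D3(BJ)/def2-SVP changes the reaction energy of the cyclopropyl member by -9.8 kcal/mol and that of the propyl member by -9.1 kcal/mol: the difference goes from -1.4 kcal/mol to -0.7 kcal/mol, a change of 0.7 kcal/mol.

The count for this class covers 319 pairs built from 277 reactions: a reaction energy shifts by 10.3 kcal/mol in the median, a difference by 1.0 kcal/mol (sizes only); eight in ten differences change by 2.0 kcal/mol at most; a lower member can be named at B3LYP/def2-SVP in 261 pairs: at B3LYP-D3(BJ)/def2-SVP the same member is lower in 209, the other in 1, and the call is too close in 51; this pair is one of the pairs counted for the class.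

If a pair is a new one of this class, carry the difference at B3LYP/def2-SVP over unchanged; eight times out of ten the difference at B3LYP-D3(BJ)/def2-SVP lies within 2.0 kcal/mol of that; in 209 of the 261 ranked pairs the lower member stays the same; a difference changes by 1.0 kcal/mol in the median, a reaction energy on its own shifts by 10.3 kcal/mol: at least twice as much; the counts compare one setting with the other and give no verdict on either level.

This pair: a change of 0.7 kcal/mol in the difference, within the 2.0 kcal/mol that covers eight pairs in ten; the ranking that can be given at B3LYP/def2-SVP, with the propyl member lower, is too close to call at B3LYP-D3(BJ)/def2-SVP.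

How often such an estimate holds was counted on some computed cases of the class; for further cases it may hold less often.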